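`CO[C:3](=[S:2])[O:4][c:5]1ccc(C2OCCO2)cc1`

C5-S2 has to be made and C5-O4 has to be broken in the reaction `CO[C:3](=[S:2])[O:4][c:5]1ccc(C2OCCO2)cc1>>CO[C:3]([S:2][c:5]1ccc(C2OCCO2)cc1)=[O:4]`. As drawn, from left to right, this step is a 1,3 shift of an aryl group from oxygen to sulfur in O-aryl thiono compounds. The reactant is one neutral molecule, and the labelled atoms run through it as a chain: S2, C3, O4, C5. C3 is a carbon with three neighbours, joined to S2 by a double bond, to O4 by a single bond, and by a further single bond to the oxygen of a methoxy group. S2 is terminal, bonded to C3 alone. O4 bridges C3 and C5. C5 is a carbon of a benzene ring and bears no hydrogen. The two ring atoms next to C5 each carry a hydrogen. On the ring carbon opposite C5 stands a five-membered cyclic acetal, a ring of two oxygens and three carbons, attached through the carbon between its two oxygens, which bears one hydrogen. No formal charge stands on any atom of the drawing. C5-O4 breaks and C5-S2 forms. O4-C3 rises to a double bond, and C3-S2 drops to a single bond. The product is an isomer of the reactant in which S2 now bridges C3 and C5, while O4 is terminal on C3. Measured from the reactant at its lowest located minimum, the two barriers share one level, B3LYP-D3(BJ)/def2-SVP, which also gave geometries and harmonic frequencies; the gas counts as ideal, 1 atm, 298.15 K; in this class one molecule passes through the saddle point. A Gibbs free energy of activation adds to the electronic barrier the changes in zero-point energy, thermal enthalpy and, times minus the temperature, entropy. For this step the calculation gives 44.1 kcal/mol in electronic energy and 43.8 kcal/mol in free energy: its correction is -0.3 kcal/mol. Among 253 steps of this class the correction runs from -1.8 kcal/mol to -0.4 kcal/mol in four cases of five, with -1.1 kcal/mol as its median; the step told here lies over that range. With only the electronic barrier of a further step in hand: take off 1.1 kcal/mol, keep 0.7 kcal/mol as margin; at least four of five counted steps lay inside. The rule's answer for this step is 43.0 kcal/mol, the calculated barrier 43.8 kcal/mol; they part by 0.8 kcal/mol: outside the margin.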